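`[Ni:4]([Cl:3])(<-[P:8](C1CCCCC1)(c1c(cccc1)-c1c(cccc1[O:7]C)OC)C1CCCCC1)[CH2:6][CH2:1]c1c([NH:2]c2n[nH]c(c2)C)nc(nc1)NCC=C`

Begin with the organic partner: an ethyl chain held on Ni4 through C6, with a pyrimidine ring on C1. That ring carries an allylamino arm and an amino link to a methylpyrazole, and H2 sits on that amino nitrogen. Here is the step: `[Ni:4]([Cl:3])(<-[P:8](C1CCCCC1)(c1c(cccc1)-c1c(cccc1[O:7]C)OC)C1CCCCC1)[CH2:6][CH2:1]c1c([NH:2]c2n[nH]c(c2)C)nc(nc1)NCC=C>>[NiH:4]<-1(<-[CH:1](c2c([NH:2]c3n[nH]c(C)c3)nc(NCC=C)nc2)=[CH2:6]1)(<-[P:8](c1c(cccc1)-c1c([O:7]C)cccc1OC)(C1CCCCC1)C1CCCCC1)[Cl:3]`.

The step is the loss of a beta hydrogen from a nickel alkyl to the metal. What changes in the picture? As the drawing has it, Ni4-H1 forms, and C1-H1 breaks; C1 joins Ni4 as part of the bound alkene. Both energies and geometries stem from the neural network potential OrbMol v2. What else sits on the metal? At the start Ni4 bears a dimethoxybiphenylyl dicyclohexylphosphine and chloride. Is anything hidden from view? It is not drawn, but at the start H1 and C1 are already held by Ni4, an agostic contact.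

The forecaster was given the drawing, the kind of step, the method and a note on the starting form, and no number. The forecaster reasoned that the costly work of opening a site and bringing the carbon-hydrogen bond to the metal had already been paid, leaving a short slide of H1 from C1 onto Ni4 while C1 and C6 tightened toward a bound alkene. It judged that a strong contact at nickel steadied the start, and that the product hydride sat poorly, with the phosphine and the carbon of the former alkyl competing for electron density around Ni4. It also thought the phosphine loosened the hold of C6 on the metal, helping that carbon shift into a side-on hold. It took chloride as a weak opposing ligand that kept the metal electron-poor enough to accept the alkene, and it charged the large phosphine only a small penalty, as the geometry changed little. It let the electron-poor pyrimidine ring on C1 work both ways, resisting hydride character in the breaking bond yet steadying the new alkene, and it counted these effects as roughly cancelling. It concluded that the barrier was small and expected a compact saddle, fairly late in the hydrogen transfer, with H1 already near its finished distance from Ni4.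

Turn now to the calculation, and begin with the contact you just met. C1-H1 is 1.26 Å at the start, and Ni4-C1 is 2.13 Å at the start. Where does the hydrogen travel? At the start Ni4-H1 is 1.58 Å, at the transition state 1.44 Å, at the end 1.45 Å. The guess for Ni4-H1 at the transition state, 1.47 Å, was 0.03 Å too long. No length is given for C1-H1 in the transition state, where the method is less sure. What happens to the carbon pair? At the transition state C6-C1 comes to 1.39 Å; it is 1.46 Å at the start and 1.36 Å at the end. Ni4-C6 is 1.89 Å at the start and 2.01 Å at the transition state. And the other atoms on the metal? Ni4-P8 passes from 2.26 Å at the start to 2.18 Å in the transition state and to 2.12 Å at the end. Ni4-Cl3 runs from 2.19 Å through 2.23 Å at the saddle to 2.25 Å. What about H2 on the amino link and O7 on a methoxy group of the phosphine? The distance H2···O7 stays at 2.1 Å throughout. Which arrangements around the metal entered the calculation? At the start C6 stands across Ni4 from P8, at the end the former H1 from Cl3; rearranged forms were not examined.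

OrbMol v2 imitates ωB97M-V/def2-TZVPD; a small network taught at that level on like steps corrected its electronic energies. All three points were computed with paired spins, as a singlet. Barriers count from the first minimum, as gas-phase electronic energy. The computation returns a climb of 2.0 kcal/mol to the saddle point. One initial conformer stands behind the barrier. For the barrier the guess came to 8.0 kcal/mol, 6.0 kcal/mol too high. And the overall balance? End minus start is -0.6 kcal/mol, too little to call one the lower. What margin goes with these energies? In one direction, forward or back, the barrier lies near the method's error. What else belongs in your reading? Zero-point energy is missing from the electronic energies, and a hydrogen moves in this step.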